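`Cl[C:4]#[N+:1][O-:8].CCS(=O)(=O)[C:9]#[N:6]>>CCS(=O)(=O)[c:9]1[o:8][n:1][c:4](Cl)[n:6]1`

`Cl[C:4]#[N+:1][O-:8].CS(=O)(=O)[C:9]#[N:6]>>CS(=O)(=O)[c:9]1[o:8][n:1][c:4](Cl)[n:6]1`

One class holds both reactions shown: taken from left to right as drawn, either one is a 1,3-dipolar cycloaddition of a nitrile oxide to a cyano group.

The ethyl member and the methyl member share one left-hand molecule, the chlorinated nitrile oxide: C4 carries the chlorine and has a triple bond to N1, and N1 is bonded to O8, with a formal plus charge on N1 and a formal minus charge on O8. Its partner in each reaction is a cyano group on a sulfonyl sulfur: C9 is bonded to that sulfur and has a triple bond to N6. The right-hand side of each reaction is a single molecule, a five-membered ring of O8, N1, C4, N6 and C9, with the chlorine on C4 and the sulfonyl group on C9. Its new bonds are C4-N6 and O8-C9. No pair of atoms loses its connection: C4-N1 and N6-C9 are triple bonds on the left-hand side and ring bonds on the right-hand side. The one changed group is bonded to the sulfur on both sides: ethyl in the ethyl member, methyl in the methyl member. The sulfur stands between that group and C9. The changed group therefore sits further off from the atoms whose bonds change.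

One definition serves both members: right-hand side less left-hand side, taken between the separate, relaxed molecules of the two sides; two reaction energies within 1.0 kcal/mol of each other are too close to call; otherwise the more negative one is named as the lower; the same structures, optimised at B3LYP-D3(BJ)/def2-SVP, are used for both kinds of energy, and the harmonic frequencies come from that level; the four reaction energies are computed at B3LYP-D3(BJ)/def2-SVP for the gas phase; each free energy is that of ideal gases at 1 atm and 298.15 K; where two molecules become one, the free motion of two is traded for vibration in one, and the entropy so lost puts the reaction energy in free energy above the electronic one.

The ethyl member's reaction energy in electronic energy amounts to -65.7 kcal/mol, the methyl member's to -65.8 kcal/mol; neither is named as the lower, since 0.1 kcal/mol is too close to call.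

For the reaction energy in free energy the calculation returns -47.3 kcal/mol for the ethyl member and -49.9 kcal/mol for the methyl member, so that the methyl member lies 2.6 kcal/mol lower.

Run the methyl member's reaction forwards and the ethyl member's backwards, on paper: the energy of that exchange is the methyl member's reaction energy less the ethyl member's.

On going from electronic energy to free energy the reaction energy of the ethyl member shifts by +18.4 kcal/mol, the one of the methyl member by +15.9 kcal/mol: the difference goes from -0.1 kcal/mol to -2.6 kcal/mol, a change of 2.5 kcal/mol.

Within the class (60 counted pairs from 45 reactions), signs aside, the median is 17.7 kcal/mol for a reaction energy's shift and 0.5 kcal/mol for a difference's change, and 1.3 kcal/mol bounds the change in eight pairs out of ten; ranking is possible in electronic energy for 39 pairs: in free energy the ranking comes out the same in 31, opposite in none, too close to call in 8; the pairs counted for the class include this pair.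

If a further pair from the class is to be judged, no correction is applied: the difference in electronic energy is taken over in free energy, and eight times out of ten that misses by 1.3 kcal/mol or less; of the 39 ranked pairs the ranking survives in 31; a difference changes by 0.5 kcal/mol in the median, a reaction energy on its own shifts by 17.7 kcal/mol: at least twice as much; the counts compare one setting with the other and give no verdict on the harmonic treatment.

For this pair the rule is off by 2.5 kcal/mol, a miss outside the 1.3 kcal/mol that covers eight pairs in ten; and a ranking is possible in free energy (the methyl member lower) but not in electronic energy.

How often such an estimate holds was counted on some computed cases of the class; for further cases it may hold less often.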